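How far along its path does the saddle point of the step `CCC(=O)[C:1](=[O:4])[CH:5]=[C:9]=[O:8].FC(F)(F)[CH:10]=[O:3]>>CCC(=O)[C:1]1=[CH:5][C:9](=[O:8])[O:3][C@H:10](C(F)(F)F)[O:4]1` lie, and where does that place it among the steps of its class?

Two bonds have to be made, O4-C10 and C9-O3. No bond breaks outright: every atom of both molecules stays in the one product. The remaining changes are changes of bond order: O4-C1 drops to a single bond, C5-C9 drops to a single bond, C10-O3 drops to a single bond, and C1-C5 rises to a double bond.

The step drawn here, read from left to right, is a [4+2] cycloaddition of an alpha-oxoketene with a carbonyl compound to a 1,3-dioxin-4-one.

The oxoketene has a backbone that runs from an ethyl group through a ketone carbonyl to C1, which carries O4, then on to C5, which carries one hydrogen, and ends at C9, the ketene carbon, doubly bonded to both C5 and O8. Right next to C1 stands a second carbonyl group, that of the propanoyl group, and its atoms take part in none of the bonds named above. The atoms O4, C1, C5 and C9 make a row of four in this molecule. The other molecule is trifluoroacetaldehyde: C10 carries one hydrogen, a trifluoromethyl group and O3, doubly bonded. The aldehyde carbon C10 takes up O4 of the oxoketene, and the aldehyde oxygen O3 takes up C9.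

The product holds a six-membered ring that runs C1, C5, C9, O3, C10, O4. C1 bears the propanoyl group and sits on the one carbon-carbon double bond of the ring, and C5 keeps its hydrogen. C9 stands between C5 and O3 and carries O8 as a carbonyl oxygen outside the ring. C10 stands between the two ring oxygens O3 and O4, carries the trifluoromethyl group and its hydrogen, and is drawn as a stereocentre with one configuration.

At B3LYP-D3(BJ)/def2-SVP in the gas phase: electronic energies, counted from the complex of the two partners; a bond's progress is the share made of its change in Wiberg bond order between the path's two ends. 6.1 kcal/mol up to the saddle point, -23.3 kcal/mol from end to end of the path. The saddle point in numbers: O4-C10 2.02 Å (bond order 0.26) and C9-O3 2.09 Å (bond order 0.20). 23%: so far, on the mean, the two forming bonds have come at the saddle point; over 136 steps of the class, computed alike, the median is 24%, and the middle eight tenths run from 19% to 32%: this step lies inside that span. These steps split at their median reaction energy, -22.6 kcal/mol: the more downhill half has its saddle points at a median of 22%, the other half at 27%: in this class the bonds have come less far at the saddle points of the more downhill steps; this step is of the more downhill half. Its class beside two others computed alike, in the order of their median reaction energies; each gives that median and the median of how far the bonds have come at the saddle points: a [4+2] cycloaddition of an alpha-oxoketene with an alkyne to a 4H-pyran-4-one, 244 steps: -58.4 kcal/mol, 24%; this step's class, 136 steps: -22.6 kcal/mol, 24%; a retro-hetero-Diels-Alder loss of sulfur dioxide from a sultine to a diene, 85 steps: +7.3 kcal/mol, 55%. A next step of this step's class has 8 points to allow for around the class's median: eight of ten or more of its steps keep within that; less far the more downhill that next step is.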